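`Clc1ccccc1[C:8]#[N+:6][O-:1].CCO[C:5]#[CH:2]`

How high is the barrier of this step, and how far does the number differ from level to level on one set of structures?

The ring of atoms in which the bonds change is O1, N6, C8, C2 and C5, five atoms at the saddle point of the step `Clc1ccccc1[C:8]#[N+:6][O-:1].CCO[C:5]#[CH:2]>>CCO[c:5]1[o:1][n:6][c:8](-c2ccccc2Cl)[cH:2]1`. As drawn, from left to right, this step is a 1,3-dipolar cycloaddition of a nitrile oxide to an alkyne. In `[O-:1][N+:6]#[C:8]c1ccccc1Cl` the oxygen O1 is bonded to N6 and N6 to C8, and C8 carries the chlorinated phenyl ring. In `[CH:2]#[C:5]OCC` C5 and C2 are the two alkyne carbons: C5 carries the ethoxy group and C2 a hydrogen. Two new bonds close the ring of the product, C8-C2 and O1-C5.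

The saddle point and the minima on both sides were optimised at B3LYP-D3(BJ)/def2-SVP, and each other level here is a single point on those structures. How high is the barrier at the level of the geometry, and what does the reaction energy come to? What does each other level give for both, and how large is the shift in the barrier?

The level is B3LYP-D3(BJ)/def2-SVP in the gas phase, the energies are given in electronic energy and a barrier is counted from the separated molecules, unless something else is named. On these structures the calculation gives an 8.0 kcal/mol barrier at B3LYP-D3(BJ)/def2-SVP in the gas phase, in electronic energy, above the separated molecules. Between the two sides stands a -88.8 kcal/mol reaction energy at B3LYP-D3(BJ)/def2-SVP in the gas phase, in electronic energy, between the separate, relaxed molecules of the two sides.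

Now keep the functional and change the basis set. One single point yields a 5.9 kcal/mol barrier at B3LYP-D3(BJ)/6-31G(d)//B3LYP-D3(BJ)/def2-SVP in the gas phase, in electronic energy, above the separated molecules, with a -92.9 kcal/mol reaction energy at B3LYP-D3(BJ)/6-31G(d)//B3LYP-D3(BJ)/def2-SVP in the gas phase, in electronic energy, between the separate, relaxed molecules of the two sides beside it. From B3LYP-D3(BJ)/def2-SVP to B3LYP-D3(BJ)/6-31G(d)//B3LYP-D3(BJ)/def2-SVP the barrier, counted from the separated molecules, falls by 2.1 kcal/mol; both barriers are in electronic energy in the gas phase. A second basis set brings a 10.8 kcal/mol barrier at B3LYP-D3(BJ)/def2-TZVP//B3LYP-D3(BJ)/def2-SVP in the gas phase, in electronic energy, above the separated molecules, with a -82.5 kcal/mol reaction energy at B3LYP-D3(BJ)/def2-TZVP//B3LYP-D3(BJ)/def2-SVP in the gas phase, in electronic energy, between the separate, relaxed molecules of the two sides beside it. From B3LYP-D3(BJ)/def2-SVP to B3LYP-D3(BJ)/def2-TZVP//B3LYP-D3(BJ)/def2-SVP the barrier, counted from the separated molecules, rises by 2.8 kcal/mol; both barriers are in electronic energy in the gas phase.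

Three levels built on other functionals remain. One of them yields a 10.9 kcal/mol barrier at PBE0-D3(BJ)/def2-TZVP//B3LYP-D3(BJ)/def2-SVP in the gas phase, in electronic energy, above the separated molecules, alongside a -92.0 kcal/mol reaction energy at PBE0-D3(BJ)/def2-TZVP//B3LYP-D3(BJ)/def2-SVP in the gas phase, in electronic energy, between the separate, relaxed molecules of the two sides. From B3LYP-D3(BJ)/def2-SVP to PBE0-D3(BJ)/def2-TZVP//B3LYP-D3(BJ)/def2-SVP the barrier, counted from the separated molecules, rises by 2.9 kcal/mol; both barriers are in electronic energy in the gas phase. The next single point comes to a 13.4 kcal/mol barrier at ωB97M-V/def2-TZVP//B3LYP-D3(BJ)/def2-SVP in the gas phase, in electronic energy, above the separated molecules, alongside a -93.2 kcal/mol reaction energy at ωB97M-V/def2-TZVP//B3LYP-D3(BJ)/def2-SVP in the gas phase, in electronic energy, between the separate, relaxed molecules of the two sides. From B3LYP-D3(BJ)/def2-SVP to ωB97M-V/def2-TZVP//B3LYP-D3(BJ)/def2-SVP the barrier, counted from the separated molecules, rises by 5.4 kcal/mol; both barriers are in electronic energy in the gas phase. The remaining level has a 13.7 kcal/mol barrier at M06-2X/6-311+G(d,p)//B3LYP-D3(BJ)/def2-SVP in the gas phase, in electronic energy, above the separated molecules, alongside a -89.2 kcal/mol reaction energy at M06-2X/6-311+G(d,p)//B3LYP-D3(BJ)/def2-SVP in the gas phase, in electronic energy, between the separate, relaxed molecules of the two sides. From B3LYP-D3(BJ)/def2-SVP to M06-2X/6-311+G(d,p)//B3LYP-D3(BJ)/def2-SVP the barrier, counted from the separated molecules, rises by 5.7 kcal/mol; both barriers are in electronic energy in the gas phase.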